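Question: for the rearrangement of `[CH2:3]=[CH:1][O:4][CH2:5][C:7]#[C:8]C(C)=O` to `C=C=C(CC=O)C(C)=O`, how high is the barrier, how long are the two bonds that form and break at the saddle point, and where along the path does that saddle point lie?

On seeing the structures, the forecaster thought of a sigmatropic shift across six atoms with no intermediate. As drawn, the vinyl fragment C3, C1, O4 and the propargyl fragment C5, C7, C8 are joined through the oxygen. C3-C8 forms and O4-C5 breaks. C1-O4 rises to a double bond, and C5-C7 rises to a double bond as well, while C1-C3 drops to a single bond and C7-C8 drops to a double bond. C8 carries the acetyl group. The forecaster reasoned, mistakenly, that this ketone makes the attacked alkyne carbon poor in electrons, whereas conjugation makes the far carbon, C7, the electron-poor one. It reasoned further that negative character would build on the propargyl side as the ether bond loosened, and that the ketone would spread it out. The forecaster expected the barrier of an unsubstituted parent to be that of a simple aliphatic shift of this type, and it expected the acetyl group to take something off that value. For the geometry, the forecaster pictured a chair-like ring in which breaking would run somewhat ahead of making. The new carbon-carbon bond was expected to be still long, and the carbon-oxygen bond was expected to be clearly stretched. The forecaster judged that neither bond would be near its final state. It thought that the release of free energy would pull the saddle toward the reactant side, yet it concluded that the transition state should be called central.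

Now the calculation. The reacting atoms form a ring of six atoms at the saddle point, which has a single imaginary frequency of 410i cm-1. In that optimised structure the carbon-carbon contact shows a C3-C8 distance of 2.00 Å at the transition state, against a C3-C8 distance of 1.52 Å at the product end of the path. The blind forecast of 2.25 Å for C3-C8 at the transition state was 0.25 Å too long. The ether bond starts with an O4-C5 distance of 1.41 Å at the reactant end of the path and reaches an O4-C5 distance of 1.52 Å at the transition state. On this second length, the forecast of 1.95 Å for O4-C5 was 0.43 Å too long.

The energy needs a convention: barriers are counted from the reactant at its lowest located minimum; unless something else is named they are given in free energy (harmonic, 1 atm), in the gas phase, at PBE0-D3(BJ)/def2-SVP//B3LYP-D3(BJ)/def2-SVP. The climb from `C=COCC#CC(C)=O` is a barrier in free energy (harmonic, 1 atm) above the reactant at its lowest located minimum at PBE0-D3(BJ)/def2-SVP//B3LYP-D3(BJ)/def2-SVP in the gas phase that comes to 22.6 kcal/mol. The blind forecast of 27.0 kcal/mol for the barrier in free energy (harmonic, 1 atm) above the reactant at its lowest located minimum at PBE0-D3(BJ)/def2-SVP//B3LYP-D3(BJ)/def2-SVP in the gas phase was 4.4 kcal/mol too high. The computed balance of the step is a reaction energy of -30.1 kcal/mol in free energy (harmonic, 1 atm) between the separate, relaxed molecules of the two sides at PBE0-D3(BJ)/def2-SVP//B3LYP-D3(BJ)/def2-SVP in the gas phase.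

What remains is the place of the saddle point on the path, and that is read from bond orders: bond orders are Wiberg bond orders in the IAO basis and charges are IAO charges, at B3LYP-D3(BJ)/def2-SVP. The two bonds show a bond order of 0.42 for C3-C8 at the transition state and a bond order of 0.80 for O4-C5. In terms of progress, C3-C8 has made 43% of its change in bond order, while O4-C5 has made 16% of its change in bond order. The forecast that breaking would run somewhat ahead of making does not hold: making is ahead. The motion across the saddle can be split between the same two bonds: C3-C8 makes up 96% of the stretching of the two forming and breaking bonds in the imaginary mode. The two forming and breaking bonds have made 29% of their change in bond order on average at the transition state. As to the character of the transition state, the blind forecast that the transition state would be central does not hold: the saddle point is early.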